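The reactant `C=[C:6]1C[C@H:2]1/[N:7]=[NH+:3]\[CH-:8]O` carries a three-membered carbon ring. One ring atom, C6, bears an exocyclic methylene group; the second is an unlabelled methylene carbon; the third, C2, holds a hydrogen and the nitrogen N7. N7 is drawn with a double bond to N3, which carries a hydrogen and a formal positive charge. N3 is bonded in turn to C8, a carbon with a formal negative charge, one hydrogen and a hydroxyl group. The chain from C6 over C2, N7 and N3 ends at C8, so a link from C8 back to C6 closes a ring.

The product `C=[C:6]1C[CH:2]=[N:7][NH:3][CH:8]1O` is a six-membered ring without formal charges. In it C8, still bearing the hydroxyl group, is bonded to C6, and C6 keeps its exocyclic methylene group. The bond C8-C6 forms, and the bond C6-C2 breaks, which opens the small ring. As drawn, C2-N7 rises to a double bond, while N7 and N3 are now joined by a single bond. One bond is made and one is cut in the same step, and both involve C6.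

Several questions are open. Where on the path does the transition state lie? How far has each of the two bonds at C6 come at that point? How high is the barrier, and what is the energy where the bond changes end?

To read the path, two conventions are needed. For the bonds, bond orders are Wiberg bond orders in the IAO basis and charges are IAO charges. For the energies, unless something else is named, an energy here is an electronic energy at B3LYP-D3(BJ)/def2-SVP in the gas phase, and a barrier is counted from the minimum at the reactant end of the path.

The path is followed from the reactant end. As for its shape, along the path the bonds change in one stage. The place of the saddle point comes next: the transition state lies at 26% of the stretch of the path in which the bonds change. What there is to look at in the molecule there is the distance between C8 and C6 and the state of the ring bond from C6 to C2. In the calculation, at 26% of the stretch of the path in which the bonds change the electronic energy at B3LYP-D3(BJ)/def2-SVP in the gas phase is 12.6 kcal/mol above the minimum at the reactant end of the path, with C8-C6 at 2.21 Å (bond order 0.31), C6-C2 at 1.57 Å (0.82). Which of the two bonds has come further there? The computed bond orders say that at the transition state, C8-C6 is further along than C6-C2. On the position as a whole, judged by how far the bond changes have come, the transition state is early.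

The height of this point is the barrier of the step. The path's own value is a barrier in electronic energy above the minimum at the reactant end of the path at B3LYP-D3(BJ)/def2-SVP in the gas phase that comes to 12.6 kcal/mol. A single-point energy on the same geometries yields a barrier in electronic energy above the minimum at the reactant end of the path at ωB97M-V/def2-TZVP//B3LYP-D3(BJ)/def2-SVP in the gas phase that comes to 14.3 kcal/mol.

Beyond the saddle point the same two distances remain the quantities to watch. Each bond has a midpoint of its change on the path. For the new bond, C8-C6 is half changed at 40% of the stretch of the path in which the bonds change. For the ring bond, C6-C2 is half changed at 54% of that stretch.

What remains is the product end of the stretch. There the six-membered ring has its new carbon-carbon link, and the atoms C6 and C2, no longer bonded to each other, belong to it with the unlabelled methylene carbon between them. The quantities of interest are the length of the new link, the separation of the former ring partners, and the energy relative to the starting minimum. According to the computed path, at 99% of the stretch of the path in which the bonds change the electronic energy at B3LYP-D3(BJ)/def2-SVP in the gas phase is 40.1 kcal/mol below the minimum at the reactant end of the path, with C8-C6 at 1.63 Å (bond order 0.93), C6-C2 at 2.18 Å (0.06).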